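`[CH:1]#[N+:2][CH2-:9].O=C(C1CC1)[CH:3]=[CH2:6]`

Bonds to make: C1-C3 forms, joining the nitrile carbon of the ylide to the alkene carbon that carries the ketone, and C9-C6 forms, joining the methylene end of the ylide to the terminal alkene carbon; in the same step C3-C6 drops to a single bond. As drawn, nothing breaks outright. C1 and C9 are the two ends of one molecule, C3 and C6 the two alkene carbons of the other, so a ring closes.

The three-atom partner is the unsubstituted nitrile ylide, `[CH:1]#[N+:2][CH2-:9]`. Reading along the chain: C1 carries one hydrogen and a triple bond to N2, N2 carries the formal positive charge, and C9 is a methylene end with the formal negative charge. Hydrogens are the only substituents on this chain.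

The other partner is cyclopropyl vinyl ketone, `O=C(C1CC1)[CH:3]=[CH2:6]`. C6 is the terminal methylene of the vinyl group. C3 carries one hydrogen and the carbonyl carbon, so the alkene is monosubstituted, with the ketone on C3. The cyclopropyl group is a three-membered carbon ring attached directly to the carbonyl carbon.

The product is a five-membered ring of four carbons and one nitrogen. With labels it reads `O=C(C1CC1)[C@@H:3]1[CH:1]=[N:2][CH2:9][CH2:6]1`: going round, C3, C1, N2, C9, C6, and back to C3. C1 keeps its hydrogen and has a double bond to N2. C9 and C6 are both ring methylenes, and the formal charges are gone. C3 is a ring carbon with one hydrogen, and the ketone stays on it, with the cyclopropyl group still on the carbonyl carbon. As drawn, C3 is a stereocentre, its four neighbours being the hydrogen, the carbonyl carbon, C1 and C6.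

For this reaction's class there is a card, counted over 36 reactions that we computed ourselves; as drawn, each is a 1,3-dipolar cycloaddition of a nitrile ylide to an alkene, and each has a path that joins its two ends; all of them are computed here along the path that bonds the substituted carbon of the alkene to the nitrile carbon of the dipole, and pair a nitrile ylide with a 1,1-disubstituted alkene or a monosubstituted alkene. Energies are electronic energies at ωB97M-V/def2-TZVP//B3LYP-D3(BJ)/def2-SVP in the gas phase; a barrier counts from the separated molecules. Eight of ten barriers of the card lie between 0.2 kcal/mol and 10.2 kcal/mol; the median is 4.7 kcal/mol. As an estimate for a member left out, the median of the others has a mean absolute error of 3.7 kcal/mol; for 22% of the members it lies within two kcal/mol. For this reaction the estimate, the median of the other members, is 4.9 kcal/mol. Computed for this reaction itself, the barrier is 0.3 kcal/mol. Against the card's middle eight tenths this barrier lies at the span's lower edge. The estimate came out 4.6 kcal/mol too high, a miss larger than the card's mean error of 3.7 kcal/mol. At the saddle point, for C1-C3 the card's middle eight tenths run from 2.39 Å to 2.56 Å, the card's estimate is 2.48 Å, the calculated length 2.54 Å; for C9-C6 the card's middle eight tenths run from 2.36 Å to 2.51 Å, the card's estimate is 2.44 Å, the calculated length 2.38 Å. As judged by how far its bonds have changed, the saddle point is early.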